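`C/[N+:6]([CH2-:8])=[CH:1]\C#N.C/[CH:5]=[CH:3]/C=O`

Student: What does swapping the formyl group on C3 for a cyano group do to this ring closure?

Tutor: Let us begin with what stays the same. In both reactions one partner is `[CH2-:8]/[N+:6](C)=[CH:1]/C#N`, with its methylene end C8 bonded to N6, and N6 joined to C1, which carries a cyano group. The other partner in both is an alkene with a methyl group on C5. C1-C3 and C8-C5 form as new bonds, and C3-C5 and N6-C1 each drop to a single bond. The product each time is a five-membered ring.

What differs is one group on C3: a formyl group in `C/[CH:5]=[CH:3]/C=O`, a cyano group in `C/[CH:5]=[CH:3]/C#N`. That group sits directly on an atom that receives a new bond, and C5 is the neighbouring atom. Two questions are open. What happens to the barrier? And what looks different at the transition state?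

Before any energy, one convention: unless something else is named, an energy here is an electronic energy at ωB97M-V/def2-TZVP on geometries from B3LYP-D3(BJ)/def2-SVP in the gas phase, and a barrier is counted from the separated molecules. In the calculation, from the formyl member to the cyano member the barrier in electronic energy above the separated molecules at ωB97M-V/def2-TZVP//B3LYP-D3(BJ)/def2-SVP in the gas phase goes up by 2.2 kcal/mol, from -1.8 kcal/mol to 0.4 kcal/mol.

Now look at the transition states, which are exo for each member. The changed group stands on C3. The bond to ask about next is C1-C3. How long is it? C1-C3 at the transition state of the formyl member, 2.76 Å, is longer than that bond at the transition state of the cyano member, 2.65 Å. Then comes the other new bond, at the methyl-bearing carbon C5: the formyl member shows a C8-C5 distance of 2.28 Å at the transition state of the formyl member, and the cyano member shows a C8-C5 distance of 2.25 Å at the transition state of the cyano member.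

How far has each bond come? The bond orders are of Wiberg's kind, in the IAO basis, at B3LYP-D3(BJ)/def2-SVP. C8-C5 is further along than C1-C3 at the transition state of the formyl member. Across the pair, the two members are about the same in the share of its change in bond order that C1-C3 has made and the share of its change in bond order that C8-C5 has made, all at the transition state. As for the place on the path, the transition state is early in both members.

Where does the step end? The calculation finds that the reaction energy in electronic energy between the separate, relaxed molecules of the two sides at ωB97M-V/def2-TZVP//B3LYP-D3(BJ)/def2-SVP in the gas phase for the formyl member, -60.9 kcal/mol, and that for the cyano member, -60.0 kcal/mol, are about the same.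

Does the C1-C3 distance go along with the barrier in this pair?

In this pair the lower barrier in electronic energy above the separated molecules at ωB97M-V/def2-TZVP//B3LYP-D3(BJ)/def2-SVP in the gas phase goes with the longer C1-C3 distance at the transition state.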